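I start with what is drawn: `C[N:2]=[C:3]=Nc1ccco1.C[C:9](=[O:6])[OH:4]>>C[NH:2]/[C:3](=N/c1ccco1)[O:6][C:9](C)=[O:4]`. N2 carries a methyl group. C3 is the central carbon of the cumulated chain, double-bonded to N2 and to a second nitrogen, and that second nitrogen carries the furan ring. In the acid, C9 carries a methyl group, O6 is the carbonyl oxygen, and O4 holds H4. The step drawn here, read from left to right, is an addition of a carboxylic acid to a carbodiimide over a ring of six, giving the O-acylisourea.

Now I fix the bond changes. N2-H4 and C3-O6 form, and O4-H4 breaks. N2-C3 drops to a single bond. O6-C9 drops to a single bond, and C9-O4 rises to a double bond.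

What would this cost? The forecaster reasoned that H4 would have to bridge O4 and N2 while C3-O6 was still forming. The forecaster expected a bent arrangement with no second acid molecule to relay the proton. It reasoned that such a geometry would make the climb costly. What about the overall energy change? The forecaster thought that the cumulated starting material would begin high in energy. The forecaster reasoned that the bond trade would release energy. It expected the acyl group on oxygen to cost something, with the product still below the separated molecules.

I need a height now. Barriers are counted from the separated molecules; unless something else is named they are given in electronic energy, in the gas phase, at ωB97M-V/def2-TZVP//B3LYP-D3(BJ)/def2-SVP. The calculation gives a 10.2 kcal/mol barrier in electronic energy above the separated molecules at ωB97M-V/def2-TZVP//B3LYP-D3(BJ)/def2-SVP in the gas phase. The blind forecast of 27.0 kcal/mol for the barrier in electronic energy above the separated molecules at ωB97M-V/def2-TZVP//B3LYP-D3(BJ)/def2-SVP in the gas phase was 16.8 kcal/mol too high.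

I keep the same saddle point and change the kind of energy. Zero-point energy comes in, and I write down an 8.7 kcal/mol barrier in electronic energy with zero-point energy above the separated molecules at ωB97M-V/def2-TZVP//B3LYP-D3(BJ)/def2-SVP in the gas phase. The enthalpy of activation is the heat content of the saddle point minus that of the separated molecules, with zero-point and thermal terms included. For enthalpy I note an 8.3 kcal/mol barrier in enthalpy above the separated molecules at ωB97M-V/def2-TZVP//B3LYP-D3(BJ)/def2-SVP in the gas phase. The next kind brings a 20.3 kcal/mol barrier in free energy (harmonic, 1 atm) above the separated molecules at ωB97M-V/def2-TZVP//B3LYP-D3(BJ)/def2-SVP in the gas phase. The treatment of the low modes leaves me with a 21.5 kcal/mol barrier in free energy (low modes after Grimme, 1 atm) above the separated molecules at ωB97M-V/def2-TZVP//B3LYP-D3(BJ)/def2-SVP in the gas phase. The standard state is the next switch, and it gives an 18.4 kcal/mol barrier in free energy (harmonic, 1 M) above the separated molecules at ωB97M-V/def2-TZVP//B3LYP-D3(BJ)/def2-SVP in the gas phase. With both switches I reach a 19.6 kcal/mol barrier in free energy (low modes after Grimme, 1 M) above the separated molecules at ωB97M-V/def2-TZVP//B3LYP-D3(BJ)/def2-SVP in the gas phase.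

Now I hold the geometries fixed and change the level. The barrier in electronic energy above the separated molecules in the gas phase, always with the saddle point and the minima on both sides as optimised at B3LYP-D3(BJ)/def2-SVP, comes to 4.1 kcal/mol at B3LYP-D3(BJ)/def2-SVP, 9.3 kcal/mol at B3LYP-D3(BJ)/def2-TZVP, 7.5 kcal/mol at PBE0-D3(BJ)/def2-TZVP, 7.0 kcal/mol at ωB97X-D/def2-SVP and 10.2 kcal/mol at ωB97M-V/def2-TZVP. I take the shifts one at a time. In electronic energy in the gas phase, the change from B3LYP-D3(BJ)/def2-SVP to B3LYP-D3(BJ)/def2-TZVP//B3LYP-D3(BJ)/def2-SVP raises the barrier, counted from the separated molecules, by 5.2 kcal/mol. Then, in electronic energy in the gas phase, the change from B3LYP-D3(BJ)/def2-SVP to PBE0-D3(BJ)/def2-TZVP//B3LYP-D3(BJ)/def2-SVP raises the barrier, counted from the separated molecules, by 3.4 kcal/mol. Next, in electronic energy in the gas phase, the change from B3LYP-D3(BJ)/def2-SVP to ωB97X-D/def2-SVP//B3LYP-D3(BJ)/def2-SVP raises the barrier, counted from the separated molecules, by 2.9 kcal/mol.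

Last, I ask where the step leads. I note a reaction energy in electronic energy between the minima at the two ends of the path at B3LYP-D3(BJ)/def2-SVP in the gas phase that comes to -11.6 kcal/mol. The path has a reaction energy in electronic energy between the minima at the two ends of the path at ωB97M-V/def2-TZVP//B3LYP-D3(BJ)/def2-SVP in the gas phase that comes to -11.7 kcal/mol. The separate molecules show a reaction energy in electronic energy between the separate, relaxed molecules of the two sides at ωB97M-V/def2-TZVP//B3LYP-D3(BJ)/def2-SVP in the gas phase that comes to -20.3 kcal/mol. The blind forecast of -15.0 kcal/mol for the reaction energy in electronic energy between the separate, relaxed molecules of the two sides at ωB97M-V/def2-TZVP//B3LYP-D3(BJ)/def2-SVP in the gas phase was 5.3 kcal/mol too high.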